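`C[C:5](=[O:9])[C:1](C1OCCO1)=[C:8]=[O:10].C[CH:3]=[O:7]>>C[C:5]1=[C:1](C2OCCO2)[C:8](=[O:10])[O:7][C@@H:3](C)[O:9]1`

`C[C:5](=[O:9])[C:1](C(F)F)=[C:8]=[O:10].C[CH:3]=[O:7]>>C[C:5]1=[C:1](C(F)F)[C:8](=[O:10])[O:7][C@H:3](C)[O:9]1`

One class holds both reactions shown: taken from left to right as drawn, either one is a [4+2] cycloaddition of an alpha-oxoketene with a carbonyl compound to a 1,3-dioxin-4-one.

One group is changed between the two structures: the 1,3-dioxolan-2-yl member carries a 1,3-dioxolan-2-yl group on C1, and the difluoromethyl member carries a difluoromethyl group on that same carbon. On the left-hand side of each reaction stand two separate molecules. One is the alpha-oxoketene, with the ketene chain C1, C8 and O10, and with the ketone carbon C5 and its oxygen O9 attached to C1. The other is acetaldehyde, with C3 doubly bonded to O7. On the right-hand side stands one molecule, a ring compound whose ring runs C5, C1, C8, O7, C3, O9. Two bonds form in both reactions: O9-C3 and C8-O7. No bond between labelled atoms is lost outright. O9-C5, C3-O7 and C1-C8 each drop to a single bond, and C5-C1 rises to a double bond. The changed group sits on C1 on both sides, directly on an atom whose bonds change, and C1 is next to C5 and C8. C8 carries the new bond C8-O7, and O9-C3 lies further off.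

A difference of 1.0 kcal/mol or less is too close to call; above that, the lower reaction energy is the more negative or less positive one; only the kind of energy changes; level and medium stay B3LYP-D3(BJ)/def2-SVP and the gas phase; both reaction energies are defined alike: the difference between the separate, relaxed molecules of the two sides, with the left-hand side subtracted; the structures of reactants and products were optimised once, at B3LYP-D3(BJ)/def2-SVP, and their harmonic frequencies come from that level too; free energy is meant at 298.15 K, with each molecule as an ideal gas at 1 atm; where two molecules become one, the free motion of two is traded for vibration in one, and the entropy so lost puts the reaction energy in free energy above the electronic one.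

In electronic energy the 1,3-dioxolan-2-yl member shows a reaction energy of -34.6 kcal/mol, the difluoromethyl member one of -36.4 kcal/mol: the difluoromethyl member is lower in reaction energy by 1.8 kcal/mol.

The reaction energies in free energy are -15.7 kcal/mol (the 1,3-dioxolan-2-yl member) and -14.3 kcal/mol (the difluoromethyl member); the difference comes to 1.4 kcal/mol, and the lower value belongs to the 1,3-dioxolan-2-yl member.

The difference, the difluoromethyl member's reaction energy less the 1,3-dioxolan-2-yl member's, is itself a reaction energy: that of a formal exchange, the difluoromethyl member's reaction run forwards and the 1,3-dioxolan-2-yl member's run backwards.

As the kind of energy changes, the 1,3-dioxolan-2-yl member's reaction energy shifts by +18.9 kcal/mol, the difluoromethyl member's by +22.1 kcal/mol; the difference reads -1.8 kcal/mol in electronic energy and +1.4 kcal/mol in free energy and so changes by 3.2 kcal/mol.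

For 824 pairs from 468 reactions of the class, a pair's difference changes by a median of 0.4 kcal/mol, against 19.7 kcal/mol for a reaction energy alone, both as sizes; in eight pairs out of ten the change is 0.8 kcal/mol or less; ranking is possible in electronic energy for 551 pairs: in free energy the ranking comes out the same in 498, opposite in 3, too close to call in 50; that count includes this pair.

If a further pair from the class is to be judged, the difference in electronic energy serves as the estimate in free energy, to within 0.8 kcal/mol eight times out of ten; of the 551 ranked pairs the ranking survives in 498; the 0.4 kcal/mol of a difference compares with 19.7 kcal/mol for a reaction energy on its own: at least double; the 0.8 kcal/mol reflects how the differences scatter, not how accurate the harmonic treatment is.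

In this pair the difference changes by 3.2 kcal/mol, outside the rule's 0.8 kcal/mol; and the lower reaction energy passes from the difluoromethyl member to the 1,3-dioxolan-2-yl member between electronic energy and free energy.

How often such an estimate holds was counted on some computed cases of the class; for further cases it may hold less often.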